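Notes on an acetyl shift, two members. Read the trifluoromethoxy reactant first, `CC[C:2](=[O:3])/[C:4](OC(F)(F)F)=[C:9](/C)[O:6][C:8](C)=O`: the acetyl carbon C8 sits on O6, O6 sits on C9, which also carries a methyl group, and C9 is double-bonded to C4. C4 is joined to C2, the ketone carbon that carries O3 and an ethyl group. The 3-furyl reactant, `CC[C:2](=[O:3])/[C:4](=[C:9](/C)[O:6][C:8](C)=O)c1ccoc1`, has the same frame, with a 3-furyl ring on C4 in place of the trifluoromethoxy group. O3-C8 forms and O6-C8 breaks, so C8 moves from one oxygen to the other. In the drawn product, C2-C4 rises to a double bond and C4-C9 drops to a single bond, while C9-O6 rises to a double bond and O3-C2 drops to a single bond. The varied group therefore sits on C4, next to C2 and C9, two atoms away from each oxygen that deals with C8. C4 itself forms and breaks no bond outright; only its bonds within the frame change order.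

The forecaster pictured a transition state with charge spread over the frame, C4 at its centre. It reasoned that the trifluoromethoxy group would pull density out of that frame and stabilize the charge separation. The 3-furyl ring was expected to give little conjugative help. The forecaster expected the trifluoromethoxy member to have the lower barrier, and it also guessed a definite size for the gap.

What follows is electronic energy at ωB97M-V/def2-TZVP on geometries from B3LYP-D3(BJ)/def2-SVP in the gas phase wherever nothing else is named, with each barrier counted from the reactant at its lowest located minimum. Now the ordering of the pair: the blind forecast that the trifluoromethoxy member would have the lower barrier does not hold: the barrier in electronic energy above the reactant at its lowest located minimum at ωB97M-V/def2-TZVP//B3LYP-D3(BJ)/def2-SVP in the gas phase for the 3-furyl member, 13.7 kcal/mol, is lower than that for the trifluoromethoxy member, 14.9 kcal/mol. The blind forecast of 2.0 kcal/mol for the gap by which the trifluoromethoxy member would lie below the other, both barriers taken in electronic energy above the reactant at its lowest located minimum at ωB97M-V/def2-TZVP//B3LYP-D3(BJ)/def2-SVP in the gas phase, came out 3.2 kcal/mol too large. The barrier in electronic energy above the reactant at its lowest located minimum at ωB97M-V/def2-TZVP//B3LYP-D3(BJ)/def2-SVP in the gas phase of the trifluoromethoxy member lies 1.2 kcal/mol above that of the 3-furyl member. For comparison, the barrier in electronic energy above the reactant at its lowest located minimum at B3LYP-D3(BJ)/def2-SVP in the gas phase for the 3-furyl member, 12.2 kcal/mol, and that for the trifluoromethoxy member, 12.7 kcal/mol, are about the same.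

Next, the two transition states, bond by bond. By bond order is meant the Wiberg bond order in the IAO basis, at B3LYP-D3(BJ)/def2-SVP. Start with O3-C8, the bond that forms. O3-C8 at the transition state of the trifluoromethoxy member, 1.76 Å, is longer than that bond at the transition state of the 3-furyl member, 1.72 Å. Then O6-C8, the bond that breaks. O6-C8 at the transition state of the trifluoromethoxy member, 1.77 Å, is longer than that bond at the transition state of the 3-furyl member, 1.71 Å.

Now each member by itself, the two bonds to C8 side by side. O3-C8 at the transition state of the 3-furyl member, 1.72 Å, and O6-C8, 1.71 Å, are about the same. At the transition state of the 3-furyl member, O6-C8 and O3-C8 are about equally far along. O3-C8 at the transition state of the trifluoromethoxy member, 1.76 Å, and O6-C8, 1.77 Å, are about the same.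

Back to the pair of members, looking at the bond orders. The mean share of their change in bond order that the two forming and breaking bonds have made at the transition state of the 3-furyl member, 50%, and that at the transition state of the trifluoromethoxy member, 51%, are about the same. On how evenly the bonds change, the synchronicity at the transition state of the trifluoromethoxy member, 0.93, is smaller than that at the transition state of the 3-furyl member, 0.99. The transition state is central in both members. For where the step ends, the reaction energy in electronic energy between the separate, relaxed molecules of the two sides at ωB97M-V/def2-TZVP//B3LYP-D3(BJ)/def2-SVP in the gas phase for the 3-furyl member, 0.3 kcal/mol, and that for the trifluoromethoxy member, 0.2 kcal/mol, are about the same.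

How does the barrier go with the O6-C8 distance at the transition state in this pair?

In this pair the lower barrier in electronic energy above the reactant at its lowest located minimum at ωB97M-V/def2-TZVP//B3LYP-D3(BJ)/def2-SVP in the gas phase goes with the shorter O6-C8 distance at the transition state.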